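In this case the substitution pattern can be read directly from the two drawings. In `CC(C)O[C:6]1=[CH:3]CCC1` the carbon C6 bears the isopropoxy group through its oxygen and carries no hydrogen, whereas its neighbour C3 carries one hydrogen. Both atoms belong to a five-membered carbocycle, and C3-C6 is the double bond of that ring. In `[CH2:5]=[N+:7]=[N-:8]` the methylene end C5, with its two hydrogens, is bonded to the central nitrogen N7, and N8 is the terminal nitrogen. The step as drawn is `[CH2:5]=[N+:7]=[N-:8].CC(C)O[C:6]1=[CH:3]CCC1>>CC(C)O[C@:6]12CCC[C@H:3]1[CH2:5][N:7]=[N:8]2`.

As drawn, from left to right, this step is a 1,3-dipolar cycloaddition of a diazo compound to an alkene.

For the bonds discussed below, the bond orders are of Wiberg's kind, in the IAO basis. Two bonds form, C5-C3 and N8-C6. The structure `CC(C)O[C@:6]12CCC[C@H:3]1[CH2:5][N:7]=[N:8]2` contains a new ring made up of C3, C5, N7, N8 and C6, and this ring shares C3-C6 with the original carbocycle. In that drawing, C3-C6 drops to a single bond, and C5-N7 drops to a single bond as well. The isopropoxy group stays on C6, which now also holds N8, and C3 keeps its hydrogen while gaining C5 as a neighbour. The drawings leave open where on the path the transition state lies and what its energy is.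

Throughout, energies are given in electronic energy at B3LYP-D3(BJ)/def2-SVP in the gas phase and a barrier is counted from the complex of the two partners, unless something else is named. The atoms to watch are C5 and C3 on one side and N8 and C6 on the other. Between these pairs, at 24% of the stretch of the path in which the bonds change, the electronic energy at B3LYP-D3(BJ)/def2-SVP in the gas phase is 19.8 kcal/mol above the complex of the two partners, with C5-C3 at 2.31 Å (bond order 0.25), N8-C6 at 2.45 Å (0.17).

Where does the transition state lie? The transition state is reached at 31% of the stretch of the path in which the bonds change.

How high does the energy stand at that saddle point? The calculation finds a barrier that comes to 20.5 kcal/mol in electronic energy above the complex of the two partners at B3LYP-D3(BJ)/def2-SVP in the gas phase. Beside it comes a barrier that comes to 23.4 kcal/mol in electronic energy above the complex of the two partners at ωB97M-V/def2-TZVP//B3LYP-D3(BJ)/def2-SVP in the gas phase.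

How far have the two forming bonds come at this saddle point? At the transition state the two forming bonds stand, on average, at 30% of their change in bond order; under 40% counts as early and over 60% as late, so it is early; the per cent of the stretch measures something else, the place on the way. The path runs in one stage.

Beyond the saddle point, the bonds to read are again C5-C3 and N8-C6. At 98% of the stretch of the path in which the bonds change, the electronic energy at B3LYP-D3(BJ)/def2-SVP in the gas phase is 23.6 kcal/mol below the complex of the two partners, with C5-C3 at 1.55 Å (bond order 0.98), N8-C6 at 1.68 Å (0.82). The path goes on beyond the point at 98% of that stretch: the energy there is still 5.6 kcal/mol above the minimum at the product end of the path. The computed step comes with a -29.2 kcal/mol reaction energy in electronic energy between the minima at the two ends of the path at B3LYP-D3(BJ)/def2-SVP in the gas phase. With the geometries unchanged, a better level, ωB97M-V/def2-TZVP, gives this step a reaction energy of -36.8 kcal/mol.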